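`O[C@H]1CO[C@](O)(C(F)(F)F)[C:7]1=[O:4].[FeH2:1]<-1<-2(<-[P:9](CC[NH:3]2CC[P:6]1(c1ccccc1)c1ccccc1)(c1ccccc1)c1ccccc1)<-[C-]#[O+]`

The hydrides H1a and H1b sit next to Fe1, and the nitrogen N3 bonded to that iron carries the hydrogen H3. The partner is a five-membered ring with an oxygen among its ring atoms; C7 is its ketone carbon, bonded to O4, and the ring carbon beside C7 carries a hydroxyl group and a trifluoromethyl group. The step reads:

`O[C@H]1CO[C@](O)(C(F)(F)F)[C:7]1=[O:4].[FeH2:1]<-1<-2(<-[P:9](CC[NH:3]2CC[P:6]1(c1ccccc1)c1ccccc1)(c1ccccc1)c1ccccc1)<-[C-]#[O+]>>[FeH+:1]<-1<-2(<-[C-]#[O+])<-[NH:3](CC[P:9]2(c2ccccc2)c2ccccc2)CC[P:6]1(c1ccccc1)c1ccccc1.O[C@H]1CO[C@](O)(C(F)(F)F)[C@@H:7]1[O-:4]`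

At the start Fe1 carries carbon monoxide and an amine pincer with two diphenylphosphino arms. An arrow in the drawing is a bond whose two electrons come from the ligand. OrbMol v2 (a neural network potential) produced coordinates and energies. The two molecules lie together as one complex at the start. In kind, the step is a hydride transfer from iron to a carbonyl carbon, which gives an ion pair. In the drawing C7-H1a forms while Fe1-H1a breaks.

The drawing leaves several matters open. Which spin state does the complex hold? The complex was taken as a singlet throughout. What becomes of H3, the hydrogen on N3, while H1a travels? H3 stays on N3, and at the end it holds O4 in an ion pair, and its own move was not followed. Does H1a part from Fe1 entirely by the end? Though it is not drawn, at the end H1a is still held by Fe1 as well.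

What can be said of the shape at the three points? No bond lengths are given for the start and the end, as too few were checked. How far has H1a travelled between Fe1 and C7 at the saddle? Fe1-H1a comes to 1.66 Å at the saddle, and C7-H1a is 1.70 Å at the saddle. What of the atoms that form the later ion pair? O4···H3 reads 2.16 Å at the transition state, while at the saddle point N3-H3 comes to 1.02 Å. O4-C7 stands at 1.23 Å at the saddle point. For the pincer, Fe1-N3 stands at 2.07 Å at the saddle point, and Fe1-P9 is 2.20 Å at the saddle point. Fe1-P6 stands at 2.20 Å at the saddle, and Fe1-H1b comes to 1.52 Å at the saddle point.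

What does the step cost, and where does it end? OrbMol v2 imitates ωB97M-V/def2-TZVPD, and a small network trained at this level on similar steps corrected its electronic energies. The electronic energies include no zero-point energy, and a hydrogen moves in this step. Gas-phase electronic energy is meant, measured from the starting minimum. From there the path takes a climb of 5.6 kcal/mol to the saddle point. A single conformer and arrangement of the partners was followed, and a lower one is not ruled out. The end lies at -0.8 kcal/mol against the start, which counts as level.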